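The forecaster had before it the reactant `CC(C)N(C)NC=O`, the two products `C=CC` and `C[N-]/[NH+]=C\O`, and the bonds that change. It had no geometry and no energy of any point on the path. In labelled form the step is `C[N:3](N[CH:7]=[O:2])[CH:5](C)[CH3:1]>>C[CH:5]=[CH2:1].C[N-:3]/[NH+]=[CH:7]\[OH:2]`. As drawn, H1 leaves the methyl carbon C1 and ends on the formyl oxygen O2. The bond C5-N3 breaks, which sets the three-carbon fragment free as an alkene. The second product is drawn with a negative formal charge on N3 and a positive one on the neighbouring nitrogen.

From these structures the forecaster reasoned toward a barrier in three moves. It pictured the moving electrons running through a cyclic array that takes in H1, C1, C5, N3, the amide nitrogen, C7 and O2. The forecaster argued that this array would align its orbitals less well than the usual, smaller one, and that this should add to the cost. It reasoned further that moving a hydrogen from carbon to oxygen should be costly in itself, since a strong and nonpolar bond would have to be given up with no strong base to help. The forecaster thought that the methyl group on N3 would offer only weak induction to the negative charge developing there.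

On the position of the saddle point the forecaster reasoned from the product. It expected a charge-separated species without any surrounding medium to lie well above the neutral reactant. The forecaster inferred that the transition state should therefore be late. It expected the migrating hydrogen to stand already closer to oxygen than to carbon.

The calculated geometry comes first. In the reactant minimum the optimised structure has C1-H1 measuring 1.10 Å at the reactant end of the path. At the saddle point the same bond appears as C1-H1 measuring 1.48 Å at the transition state. For this distance, the forecast of 1.40 Å for C1-H1 is 0.08 Å shorter than the calculated value and counts as a hit. On the oxygen side of the transfer the structure shows O2-H1 measuring 1.15 Å, against O2-H1 measuring 0.99 Å at the product end of the path. The blind forecast of 1.20 Å for O2-H1 at the transition state is 0.05 Å longer than the calculated value and counts as a hit. The heavy-atom bond that is given up stands as C5-N3 measuring 1.47 Å at the reactant end of the path and as C5-N3 measuring 2.16 Å at the transition state. The saddle point carries a single imaginary frequency of 1133i cm-1; in that mode C1-H1 makes up 53% of the stretching of the three forming and breaking bonds in the imaginary mode, and O2-H1 makes up 46% of the stretching of the three forming and breaking bonds in the imaginary mode.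

How far each bond has come is a matter of bond orders, and here bond orders are Wiberg bond orders in the IAO basis and charges are IAO charges, at B3LYP-D3(BJ)/def2-SVP. By this count O2-H1 has covered 67% of the way to its product bond order at the transition state, C5-N3 has covered 66% of the way to its product bond order, and C1-H1 has covered 68% of the way to its product bond order. The calculation adds that at the transition state, O2-H1, C5-N3 and C1-H1 are about equally far along, and along the path the bonds change in one stage. Among the bonds that only change their order, the saddle point has C5-C1 with a bond order of 1.45 at the transition state and C7-O2 with a bond order of 1.31; as drawn, the bond between C7 and the amide nitrogen also changes, from single in the reactant to double in the product. As to where the saddle point lies between the two ends, the blind forecast that the transition state would be late holds: the transition state is late.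

The energies remain. Their convention is stated once: what follows is electronic energy at ωB97M-V/def2-TZVP on geometries from B3LYP-D3(BJ)/def2-SVP in the gas phase wherever nothing else is named, with each barrier counted from the minimum at the reactant end of the path. Between reactant and products the computation finds a reaction energy in electronic energy between the minima at the two ends of the path at ωB97M-V/def2-TZVP//B3LYP-D3(BJ)/def2-SVP in the gas phase that comes to 54.1 kcal/mol. The climb to the saddle point comes out as a 76.1 kcal/mol barrier in electronic energy above the minimum at the reactant end of the path at ωB97M-V/def2-TZVP//B3LYP-D3(BJ)/def2-SVP in the gas phase. Set against this number, the blind forecast of 55.0 kcal/mol for the barrier in electronic energy above the minimum at the reactant end of the path at ωB97M-V/def2-TZVP//B3LYP-D3(BJ)/def2-SVP in the gas phase lies 21.1 kcal/mol under the calculated value.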